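Student: How far does the barrier of this step depend on the kind of calculation, and what should I allow for on the next step like it?

Tutor: Let us start with the reaction as drawn, where the labels mark the atoms that take part: `CC(=O)[C@:8](C)([CH3:9])[Se@:7](C)=[O:2]>>CC(=O)[C:8](C)=[CH2:9].C[Se:7][OH:2]`. As drawn, from left to right, this step is a selenoxide syn elimination.

The reactant, `CC(=O)C(C)(C)[Se@](C)=O`, is a single molecule, and every change happens within it. Look at C8. This carbon has four neighbours and bears no hydrogen: Se7, a methyl group, an acetyl group whose carbonyl carbon is bonded directly to C8, and C9. C9 is itself a methyl carbon, and one of its three hydrogens is named H9. Se7 has three neighbours: C8, a methyl group of its own, and O2, which is drawn with a double bond to it.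

Now the bonds. The H9-C9 bond breaks, and the H9-O2 bond forms. The C8-Se7 bond breaks as well. The Se7-O2 bond drops to a single bond, and the C9-C8 bond rises to a double bond. At the saddle point, the reacting atoms H9, O2, Se7, C8 and C9 form a ring of five atoms. The acetyl group and the methyl groups on C8 and Se7 take no part in these bond changes as drawn.

Two molecules come out. One, `[CH2:9]=[C:8](C)C(C)=O`, has the new double bond between C8 and C9: C8 bears the acetyl and methyl groups, and C9 is now a methylene end. The other, `C[Se:7][OH:2]`, has Se7 bearing its methyl group and O2, with the former H9 now on O2.

On geometries from B3LYP-D3(BJ)/def2-SVP throughout: electronic energies in the gas phase, with barriers from the reactant at its lowest located minimum. This step's barrier reads 15.8 kcal/mol at B3LYP-D3(BJ)/def2-SVP and 24.6 kcal/mol at ωB97M-V/def2-TZVP, a move by +8.8 kcal/mol. In its class, 57 steps computed alike, the same change comes to +7.7 kcal/mol in the median and to between +6.2 kcal/mol and +8.8 kcal/mol in eight of ten: this step lies at the upper edge of that span. A next step of this class computed alike: its barrier at B3LYP-D3(BJ)/def2-SVP plus the class's median, give or take 1.5 kcal/mol, is what to expect at ωB97M-V/def2-TZVP: it held in eight of ten or more of these steps. For this step too the sum came within the allowance: 23.5 kcal/mol, 1.1 kcal/mol from its barrier at ωB97M-V/def2-TZVP; without the median added the miss is 8.8 kcal/mol; this step is one of the 57 steps counted.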